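Which bonds change between which atoms in this step, what sits at its reacting atoms, and what barrier does the calculation give for it?

The groups on the reacting atoms can be read off the reaction as drawn: `C/[N:2]=[C:9](\c1ccccc1Cl)[O:6][C:8](C)=O>>C[N:2]([C:9](c1ccccc1Cl)=[O:6])[C:8](C)=O`. As drawn, from left to right, this step is a Mumm rearrangement.

The reactant is an isoimide. In it, N2 bears a methyl group and is joined by a double bond to C9. C9 carries a benzene ring with a chlorine on the ring carbon next to the one bonded to C9, and its third partner is O6. O6 is the bridging oxygen: it links C9 to C8, the carbonyl carbon of an acetyl group. C8 bears a methyl group and a doubly bonded oxygen that has no label. Along the chain N2, C9, O6, C8, the two end atoms share no bond in the reactant.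

The bonds from N2 to its methyl group, from C9 to the ring and from C8 to its methyl group stay as drawn on both sides. Four bonds change, all among the four labelled atoms. The new bond N2-C8 forms and O6-C8 breaks: the acetyl group leaves O6 and ends on N2. C9-O6 rises to a double bond, and C9-N2 drops to a single bond.

The product is an imide, an isomer of the reactant, and neither structure has a formal charge. N2 now bears three carbon groups, the methyl group, C8 and C9, and has no double bond. C9 is now a carbonyl carbon with O6 as its oxygen.

Counted from the reactant at its lowest located minimum: electronic energies, gas phase, geometries from B3LYP-D3(BJ)/def2-SVP throughout. From B3LYP-D3(BJ)/def2-SVP to ωB97M-V/def2-TZVP this step's barrier goes from 18.1 kcal/mol to 20.2 kcal/mol: by +2.1 kcal/mol. Among the 110 steps of its class computed alike the median move is +1.9 kcal/mol; between +0.8 kcal/mol and +2.7 kcal/mol lie eight of ten: this step lies inside that span. For a next step of this class computed alike: add the class's median to the barrier at B3LYP-D3(BJ)/def2-SVP and allow for 1.1 kcal/mol: in eight of ten or more of these steps the sum lay that near the barrier at ωB97M-V/def2-TZVP. On this step itself 18.1 kcal/mol with the median added gives 20.0 kcal/mol, 0.2 kcal/mol from the 20.2 kcal/mol at ωB97M-V/def2-TZVP: within that allowance; with nothing added the two barriers lie 2.1 kcal/mol apart; this step is itself among the 110 steps counted.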